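Read off the drawing: `Cl[C:4]1=[CH:9]C[CH:7]=[CH:3]1.CC/[CH:2]=[N:1]/C>>CC[C@H:2]1[C@@H:7]2C[C@@H:9]([C:4](Cl)=[CH:3]2)[N:1]1C`. The diene is a five-membered ring. Its chlorine sits on C4, which is bonded to the reacting carbon C9. C7, the other reacting carbon, carries hydrogen and no other substituent, and a methylene links it to C9. On the imine, C2 bears an ethyl group and N1 a methyl group.

The step drawn here, read from left to right, is a hetero-Diels-Alder reaction of a diene with a heterodienophile.

Two bonds form, C7-C2 and C9-N1. C3-C4 rises to a double bond, while C7-C3, C4-C9 and C2-N1 each drop to a single bond. In the calculation the saddle point is endo, and its reacting atoms form a ring of six.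

The forecaster reasoned that the imine was unactivated, with alkyl groups alone on carbon and nitrogen. It thought the chlorine perturbed the diene weakly. The orbital gap should be large, and the barrier should lie above that of a cyclopentadiene meeting a simple alkene. On the overall energy the forecaster reasoned that two pi bonds were traded for two sigma bonds. The forecaster argued that the carbon-nitrogen pi bond was comparatively strong and that the new carbon-nitrogen sigma bond was comparatively weak. That trade should release energy, but the release should be smaller than in the all-carbon case.

Now the energies. Unless something else is named, barriers are counted from the separated molecules and given in electronic energy, in the gas phase, at ωB97M-V/def2-TZVP//B3LYP-D3(BJ)/def2-SVP. The calculation finds a 27.8 kcal/mol barrier above the separated molecules, in electronic energy at ωB97M-V/def2-TZVP//B3LYP-D3(BJ)/def2-SVP in the gas phase. The blind forecast of 27.0 kcal/mol for the barrier in electronic energy above the separated molecules at ωB97M-V/def2-TZVP//B3LYP-D3(BJ)/def2-SVP in the gas phase proved 0.8 kcal/mol too low, which counts as a hit.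

Where does the count start? The two partners also form a complex at the reactant end of the path. That second zero gives a 30.9 kcal/mol barrier above the complex of the two partners, in electronic energy at ωB97M-V/def2-TZVP//B3LYP-D3(BJ)/def2-SVP in the gas phase. One more look at the two zeros, this time on the geometry's own level. Counted from the complex of the two partners the barrier in electronic energy at B3LYP-D3(BJ)/def2-SVP in the gas phase is 4.4 kcal/mol higher than counted from the separated molecules. Keep basis-set superposition in mind: with a double-zeta basis, partners that sit close use each other's basis functions, so the complex and the saddle point both come out a few kcal/mol too low relative to the separated molecules.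

Next question, the method. Level after level on the same structures (the saddle point and the minima on both sides, from B3LYP-D3(BJ)/def2-SVP), the barrier in electronic energy above the separated molecules in the gas phase reads 23.2 kcal/mol at B3LYP-D3(BJ)/def2-SVP, 28.0 kcal/mol at M06-2X/def2-TZVP, 20.6 kcal/mol at PBE0-D3(BJ)/def2-SVP and 27.8 kcal/mol at ωB97M-V/def2-TZVP. Put as shifts, with B3LYP-D3(BJ)/def2-SVP as the reference, M06-2X/def2-TZVP//B3LYP-D3(BJ)/def2-SVP gives a barrier, counted from the separated molecules, that is 4.8 kcal/mol higher, in electronic energy in the gas phase. On the other side, with B3LYP-D3(BJ)/def2-SVP as the reference, PBE0-D3(BJ)/def2-SVP//B3LYP-D3(BJ)/def2-SVP gives a barrier, counted from the separated molecules, that is 2.6 kcal/mol lower, in electronic energy in the gas phase.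

Last, where the step leads. The step shows a reaction energy that comes to -15.8 kcal/mol between the separate, relaxed molecules of the two sides, in electronic energy at ωB97M-V/def2-TZVP//B3LYP-D3(BJ)/def2-SVP in the gas phase. The blind forecast of -17.0 kcal/mol for the reaction energy in electronic energy between the separate, relaxed molecules of the two sides at ωB97M-V/def2-TZVP//B3LYP-D3(BJ)/def2-SVP in the gas phase proved 1.2 kcal/mol too low, which counts as a hit. The path shows a reaction energy that comes to -13.0 kcal/mol between the minima at the two ends of the path, in electronic energy at ωB97M-V/def2-TZVP//B3LYP-D3(BJ)/def2-SVP in the gas phase. The same path has a reaction energy that comes to -9.8 kcal/mol between the minima at the two ends of the path, in electronic energy at B3LYP-D3(BJ)/def2-SVP in the gas phase.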